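Put yourself where the forecaster stood. It could see the structures, the bonds that change, the level and the medium, and it could see no number of the calculation. Here is the step it had in front of it: `COc1ccc([C:8]([S:5][CH2:3][CH:4]=[CH2:9])=[CH2:1])cc1>>COc1ccc([C:8](=[S:5])[CH2:1][CH2:9][CH:4]=[CH2:3])cc1`.

As drawn, from left to right, this step is a Claisen-type [3,3]-sigmatropic rearrangement of an allyl vinyl or allyl aryl ether, sulfide or amine.

Read the labels with me. S5 sits between C8 and C3. C8 carries the benzene ring with its methoxy group and has a double bond to C1. C3 is bonded to C4, and C4 has a double bond to C9. Now follow the drawing from left to right: C1-C9 forms and S5-C3 breaks. C8-S5 rises to a double bond, and so does C3-C4. C1-C8 drops to a single bond, and so does C4-C9.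

How would you reason from that alone? The forecaster reasoned that sulfur would make the breaking bond long and soft compared with the oxygen version. It reasoned that S5-C3 should stand well beyond its resting length at the transition state, and that C1-C9 should still be rather loose. The forecaster argued that the thiocarbonyl group should be weaker than a carbonyl. It concluded that the reaction should be close to thermoneutral, so the transition state should sit near the middle of the path. The forecaster reasoned that the ring on C8 would act as a donor and should lower the barrier somewhat compared with a bare allyl vinyl sulfide. The forecaster concluded with one figure for the barrier and one length each for C1-C9 and S5-C3, and it judged that the transition state would be central.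

Now open the calculation. The saddle point on this path has a single imaginary frequency of 415i cm-1. The path runs in one stage. The reacting atoms form a ring of six atoms there, in a chair. What moves in that mode? C1-C9 makes up 68% of the stretching of the two forming and breaking bonds in the imaginary mode, and S5-C3 makes up 32% of the stretching of the two forming and breaking bonds in the imaginary mode.

How long is the forming bond at the saddle point? The optimised structure has a C1-C9 distance of 2.11 Å at the transition state, to be set against a C1-C9 distance of 1.55 Å at the product end of the path. The blind forecast of 2.30 Å for C1-C9 at the transition state was 0.19 Å too long.

And the bond to sulfur? You start from an S5-C3 distance of 1.85 Å at the reactant end of the path and arrive at an S5-C3 distance of 2.28 Å at the transition state. For this breaking bond, the forecast of 2.45 Å for S5-C3 was 0.17 Å too long.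

Lengths are one measure, and you also want a scale for how far each bond has come. Here by bond order is meant the Wiberg bond order in the IAO basis, by charge the IAO charge, at B3LYP-D3(BJ)/def2-SVP. The saddle point carries C1-C9 with a bond order of 0.44 at the transition state and S5-C3 with a bond order of 0.50. On the side of the new double bonds you find C8-S5 with a bond order of 1.31 and C3-C4 with a bond order of 1.42. On the side of the old double bonds you find C1-C8 with a bond order of 1.43 and C4-C9 with a bond order of 1.45.

So where on the path does this structure stand? C1-C9 has made 45% of its change in bond order, and S5-C3 has made 48% of its change in bond order. At the transition state, S5-C3 and C1-C9 are about equally far along. The two forming and breaking bonds have made 46% of their change in bond order on average at the transition state, and the calculation assigns a synchronicity of 0.97 at the transition state. The blind forecast that the transition state would be central holds: this is a central transition state.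

That leaves the energies. For these, unless the sentence names something else, read every energy as electronic energy at B3LYP-D3(BJ)/def2-TZVP on geometries from B3LYP-D3(BJ)/def2-SVP in the gas phase and every barrier as measured from the minimum at the reactant end of the path. Overall the step comes with a reaction energy of -3.9 kcal/mol at B3LYP-D3(BJ)/def2-TZVP//B3LYP-D3(BJ)/def2-SVP in the gas phase, in electronic energy, between the minima at the two ends of the path. At this level, the step is more downhill than the forecaster's guess of close to thermoneutral. And how high is the climb? The calculation gives a 20.6 kcal/mol barrier at B3LYP-D3(BJ)/def2-TZVP//B3LYP-D3(BJ)/def2-SVP in the gas phase, in electronic energy, above the minimum at the reactant end of the path. The blind forecast of 27.0 kcal/mol for the barrier in electronic energy above the minimum at the reactant end of the path at B3LYP-D3(BJ)/def2-TZVP//B3LYP-D3(BJ)/def2-SVP in the gas phase was 6.4 kcal/mol too high.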